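Start with what you can read off the drawing: `COC(=O)[N:5]=[N+:4]=[N-:7].FC[C:8]#[CH:1]>>COC(=O)[n:5]1[n:4][n:7][c:8](CF)[cH:1]1`. As drawn, from left to right, this step is a 1,3-dipolar cycloaddition of an azide to an alkyne. Take the left-hand molecule. What sits on N5? A methyl ester group: N5 is bonded to the carbonyl carbon, and that carbon also bears a methoxy oxygen. N5 carries the chain of nitrogens, with N4 in the middle and N7 at the end. N4 bears the formal plus charge, N7 the formal minus charge, and N7 carries nothing further. The right-hand molecule is a three-carbon alkyne. What sits on its two triple-bonded carbons? C1 carries one hydrogen; C8 carries a fluoromethyl group, a methylene with one fluorine on it. Which bonds have to form? N5-C1 forms, joining the ester-bearing nitrogen to the hydrogen-bearing carbon. N7-C8 forms, joining the end nitrogen to the carbon with the fluoromethyl group. The product is a triazole, a five-membered ring of three nitrogens and two carbons, in which N4 lies between N5 and N7 and C1-C8, triple in the alkyne, is a ring bond. The barriers told here are electronic energies, all at B3LYP-D3(BJ)/def2-SVP; no structure was relaxed in a solvent model: each such model acts on the gas-phase geometries as they are; every barrier is taken from the separated molecules. For this step a barrier of 12.2 kcal/mol in the gas phase stands beside one of 14.6 kcal/mol in a conductor-like polarizable continuum model of acetonitrile, a shift of +2.4 kcal/mol with the change of medium. Looking at all 486 counted steps of this class, the shift of the barrier has +2.0 kcal/mol as its median and +1.0 kcal/mol to +3.1 kcal/mol as the span of eight in ten; this step belongs to those counted and lies within that span. For a further step that belongs to this class, to get the barrier in the conductor-like model of acetonitrile, add 2.0 kcal/mol to the one in the gas phase, the margin being 1.1 kcal/mol (so far does the span reach from its median); the margin speaks of the shift alone and leaves open whether the continuum model is right; more than half of the median shift is margin here (1.1 kcal/mol of 2.0 kcal/mol): the direction carries to a further step, the size much less so. Taking this step as the case, 12.2 kcal/mol plus 2.0 kcal/mol is 14.2 kcal/mol, and the calculation in the conductor-like model of acetonitrile has 14.6 kcal/mol; the gap, 0.4 kcal/mol, lies inside the margin; without the 2.0 kcal/mol of the rule the gap is 2.4 kcal/mol.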